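`CC[N+:8](=[CH2:7])[O-:5].FC(F)(F)[C:2]#[N:3]>>CC[N:8]1[CH2:7][N:3]=[C:2](C(F)(F)F)[O:5]1`

`CC[N+:8](=[CH2:7])[O-:5].c1coc([C:2]#[N:3])n1>>CC[N:8]1[CH2:7][N:3]=[C:2](c2ncco2)[O:5]1`

One class holds both reactions shown: taken from left to right as drawn, either one is a 1,3-dipolar cycloaddition of a nitrone to a cyano group.

Both reactions have the same nitrone on the left-hand side: N8 carries an ethyl group, a double bond to the methylene carbon C7 and a single bond to O5, with a formal positive charge on N8 and a formal negative charge on O5. The other molecule on that side carries, in each reaction, a cyano group, with C2 triple-bonded to N3. The right-hand side of each reaction is one molecule with a ring of five atoms, in the sequence O5, N8, C7, N3, C2, and it carries neither formal charge. Two bonds are new there: C7-N3 and O5-C2. C7-N8 drops to a single bond, and N3-C2, a triple bond on the left-hand side, is a double bond on the right-hand side. The one group that is changed stands on C2: a trifluoromethyl group in the trifluoromethyl member, and in the oxazol-2-yl member a ring of five atoms with one oxygen and one nitrogen, attached through the ring carbon between those two. On the left-hand side this group sits on the cyano carbon, and on the right-hand side on the ring carbon between O5 and N3: on both sides, directly on an atom whose bonds change.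

The four reaction energies are computed at B3LYP-D3(BJ)/def2-SVP for the gas phase; reaction energies are ranked with their signs, the more negative being the lower, and not ranked at 1.0 kcal/mol or less apart; reactants and products keep the structures optimised at B3LYP-D3(BJ)/def2-SVP, where their harmonic frequencies are computed as well; a reaction energy is, for both members, the difference between the separate, relaxed molecules of the two sides, left-hand side subtracted from right-hand side; the conditions behind a free energy are an ideal gas at 1 atm for each molecule, and 298.15 K; both reactions join two molecules into one; the entropy lost with the free motion of two molecules enters only the free energy, with a plus sign.

In electronic energy the trifluoromethyl member shows a reaction energy of -32.9 kcal/mol, the oxazol-2-yl member one of -29.1 kcal/mol; the difference comes to 3.8 kcal/mol, and the lower value belongs to the trifluoromethyl member.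

The trifluoromethyl member's reaction energy in free energy amounts to -16.6 kcal/mol, the oxazol-2-yl member's to -12.6 kcal/mol; the difference comes to 4.0 kcal/mol, and the lower value belongs to the trifluoromethyl member.

Run the oxazol-2-yl member's reaction forwards and the trifluoromethyl member's backwards, on paper: the energy of that exchange is the oxazol-2-yl member's reaction energy less the trifluoromethyl member's.

Between electronic energy and free energy the shifts in reaction energy are +16.3 kcal/mol for the trifluoromethyl member, +16.5 kcal/mol for the oxazol-2-yl member; the difference between the two changes by 0.2 kcal/mol, from +3.8 kcal/mol to +4.0 kcal/mol.

The count for this class covers 48 pairs built from 43 reactions: by size, reaction energies shift by 16.5 kcal/mol in the median and differences change by 0.4 kcal/mol; eight in ten differences change by no more than 0.7 kcal/mol; 27 pairs can be ranked in electronic energy, and in free energy the ranking is unchanged in 26, reversed in none and lost, as too close, in 1; this pair was itself counted for the class.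

Looking ahead to the next pair of this class, no correction is applied: the difference in electronic energy is taken over in free energy, and eight times out of ten that misses by 0.7 kcal/mol or less; the ranking is kept in 26 of 27 ranked pairs; a difference changes by 0.4 kcal/mol in the median, a reaction energy on its own shifts by 16.5 kcal/mol: at least twice as much; agreement between the two settings is counted; the accuracy of the harmonic treatment is a separate matter.

In this pair the difference changes by 0.2 kcal/mol, within the rule's 0.7 kcal/mol; in electronic energy as in free energy, the lower reaction energy belongs to the trifluoromethyl member.

How often such an estimate holds was counted on some computed cases of the class; for further cases it may hold less often.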